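What actually happens to the bonds in `C1C[C:1](=[O+:9][O-:4])C1.COC(=O)CC[SH:3]>>COC(=O)CC[S:3][C:1]1([O:9][OH:4])CCC1`?

Let us take the bonds one at a time. Two bonds form and one breaks: C1-S3 forms, O4-H3 forms, and S3-H3 breaks. In the same step C1-O9 drops to a single bond. The step drawn here, read from left to right, is an addition of the S-H bond of a single thiol molecule across a carbonyl oxide, computed in the gas phase.

Now read the two partners as drawn. The carbonyl oxide is built on a four-membered carbon ring. One ring carbon, C1, is double-bonded to O9; O9 carries a formal positive charge and is joined to O4, which carries a formal negative charge. The thiol is an open chain. S3 holds H3 at one end of it, and the ester group stands at the other end, with two methylene groups in between.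

Compare this with the right-hand side of the reaction. H3 has moved from S3 to O4, and S3 is bonded to C1. C1 carries four single bonds there: to its two ring neighbours, to S3 and to O9. The two oxygen atoms stay bonded to each other, the ring is still there, and the formal charges are gone. So the sulfur atom ends up on the carbon, and its hydrogen ends up on the outer oxygen.

What stays open is how the path gets there, and we can follow it from the reactant end to the product end, one question at a time. For the energies, unless the sentence names something else, read every energy as electronic energy at B3LYP-D3(BJ)/def2-SVP in the gas phase and every barrier as measured from the complex of the two partners. For the bonds, bond orders are Wiberg bond orders in the IAO basis.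

Look at the four atoms C1, S3, H3 and O4: 25% into the stretch of the path in which the bonds change, the electronic energy at B3LYP-D3(BJ)/def2-SVP in the gas phase stands at 3.2 kcal/mol above the complex of the two partners; C1-S3 is 2.75 Å long (bond order 0.17), O4-H3 is 1.56 Å long (0.21), S3-H3 is 1.44 Å long (0.76).

Where does the transition state lie on this stretch? 30% of the stretch of the path in which the bonds change lies before the transition state. And how far have the three forming and breaking bonds come there? The three forming and breaking bonds have made 27% of their change in bond order at the transition state, on average: by that measure (under 40% early, over 60% late) it is early; where it lies on the way, in per cent of the stretch, is another measure. How high does it stand? The calculation arrives at a barrier that comes to 3.4 kcal/mol above the complex of the two partners, in electronic energy at B3LYP-D3(BJ)/def2-SVP in the gas phase. Right beside it stands a barrier that comes to 5.1 kcal/mol above the complex of the two partners, in electronic energy at ωB97M-V/def2-TZVP//B3LYP-D3(BJ)/def2-SVP in the gas phase.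

Do O4-H3 and S3-H3 change together, or one after the other? Along the path O4-H3 and S3-H3 change together. O4-H3 reaches half of its change at 34% of the stretch of the path in which the bonds change, and S3-H3 reaches half of its change at 35% of that stretch. And where does C1-S3 reach the midpoint of its change? C1-S3 reaches half of its change at 43% of that stretch. Along the path the bonds change in one stage.

Turn again to C1, S3, H3 and O4: 74% into the stretch of the path in which the bonds change, the electronic energy at B3LYP-D3(BJ)/def2-SVP in the gas phase stands at 13.6 kcal/mol below the complex of the two partners; C1-S3 is 2.25 Å long (bond order 0.72), O4-H3 is 1.00 Å long (0.74), S3-H3 is 2.09 Å long (0.15).

At 74% of that stretch the path is not yet at its end: the energy there lies 16.6 kcal/mol above the minimum at the product end of the path. The step as a whole comes out with a -30.2 kcal/mol reaction energy between the minima at the two ends of the path, in electronic energy at B3LYP-D3(BJ)/def2-SVP in the gas phase.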